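Where do the frontier orbitals of the two molecules lie, and which molecule owns which? Partner A is `COCc1cccc([C:5]#[N+:9][S-:7])c1`, which bears C5, S7 and N9, and partner B is `[CH:8]#[C:1]Br`, which bears C1 and C8. The calculation places the HOMO of partner A at -5.7 eV at B3LYP-D3(BJ)/def2-SVP and the LUMO of partner A at -2.0 eV at B3LYP-D3(BJ)/def2-SVP. Partner B has the HOMO of partner B at -7.4 eV at B3LYP-D3(BJ)/def2-SVP and the LUMO of partner B at 0.0 eV at B3LYP-D3(BJ)/def2-SVP. Across the pair, that leaves a gap of 5.7 eV from the HOMO of partner A to the LUMO of partner B at B3LYP-D3(BJ)/def2-SVP and a gap of 5.5 eV from the HOMO of partner B to the LUMO of partner A at B3LYP-D3(BJ)/def2-SVP. Do these gaps say which way charge really moves once the partners are close? That has to be checked at the transition state, and the drawing has to come before it.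

The step as drawn is `COCc1cccc([C:5]#[N+:9][S-:7])c1.Br[C:1]#[CH:8]>>COCc1cccc(-[c:5]2[n:9][s:7][cH:8][c:1]2Br)c1`. The step drawn here, read from left to right, is a 1,3-dipolar cycloaddition of a nitrile sulfide to an alkyne. Now read the structures. C5 carries the aryl ring, which has a methoxymethyl group meta to C5. N9 stands between C5 and S7, with the formal positive charge on N9 and the formal negative charge on S7. In partner B, C1 carries the bromine and C8 carries the hydrogen. Two bonds form, C5-C1 and S7-C8, and the product holds a five-membered ring. C5-N9 and C1-C8 are drawn triple on the left and stand in the ring on the right.

What is open? Does the path stop at an intermediate? Does one new bond outrun the other? The path runs in one stage. The saddle point has a single imaginary frequency of 380i cm-1. How long are the new bonds there? The optimised structure has lengths of 2.39 Å for C5-C1 and 2.66 Å for S7-C8 at the transition state. For comparison, the ring in the product has a C5-C1 distance of 1.45 Å at the product end of the path and an S7-C8 distance of 1.72 Å.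

A distance alone gives no measure of progress, and bond orders are needed. Bond orders are Wiberg bond orders in the IAO basis and charges are IAO charges, at B3LYP-D3(BJ)/def2-SVP. The saddle point carries a bond order of 0.20 for C5-C1 at the transition state and a bond order of 0.26 for S7-C8. What remains of the two triple bonds? This structure has a bond order of 2.20 for C5-N9 and a bond order of 2.59 for C1-C8. How far has each new bond come? C5-C1 has covered 17% of the way to its product bond order, and S7-C8 has covered 21% of the way to its product bond order. S7-C8 and C5-C1 are about equally far along at the transition state. Where on the path does this point lie? The two forming bonds have made 19% of their change in bond order on average at the transition state, and this is an early transition state.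

Back to the orbital question: which partner gives electrons? Partner A has given up 0.11 e of charge at the transition state, and partner B has taken up 0.11 e of charge at the transition state.

How high is the climb? Energies are given in electronic energy at ωB97M-V/def2-TZVP//B3LYP-D3(BJ)/def2-SVP in the gas phase, unless something else is named, and a barrier is counted from the complex of the two partners. The calculation arrives at a barrier of 17.1 kcal/mol in electronic energy above the complex of the two partners at ωB97M-V/def2-TZVP//B3LYP-D3(BJ)/def2-SVP in the gas phase. What does it cost to bend each partner into shape, and what pays that cost back? The 11.9 kcal/mol of electronic energy to distort partner A, the 11.0 kcal/mol of electronic energy to distort partner B and the electronic interaction energy of -15.7 kcal/mol between them add up to the barrier of 7.2 kcal/mol in electronic energy above the separated molecules at B3LYP-D3(BJ)/def2-SVP in the gas phase.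

Where does the step end? The path closes with a reaction energy of -83.8 kcal/mol in electronic energy between the minima at the two ends of the path at ωB97M-V/def2-TZVP//B3LYP-D3(BJ)/def2-SVP in the gas phase.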